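What sits on the reacting atoms? The step as drawn is `CO[C:1](=[CH2:6])[O:5][CH2:4][C:2](c1cccnc1)=[CH2:8]>>CO[C:1]([CH2:6][CH2:8][C:2](c1cccnc1)=[CH2:4])=[O:5]`. C1 carries a methoxy group and O5, and a double bond ties it to the methylene end C6. C2 carries a pyridine ring, and a double bond ties it to the methylene end C8. The methylene C4 links O5 to C2. What has to change can be read from the two sides: C6-C8 forms and O5-C4 breaks. C1-O5 rises to a double bond, and so does C4-C2. C6-C1 drops to a single bond, and so does C2-C8. The reacting atoms form a ring of six atoms, and the transition state is a boat.

The step drawn here, read from left to right, is a Claisen-type [3,3]-sigmatropic rearrangement of an allyl vinyl or allyl aryl ether, sulfide or amine.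

What might one say before any energy is known? The forecaster reasoned that the methoxy group on C1 would lower the barrier below that of a plain allyl vinyl ether. The forecaster reasoned that the boat shape would raise it above the chair. The forecaster reasoned that a strong ester carbon-oxygen double bond would replace a carbon-carbon double bond and a weak ether bond, and it expected a strongly downhill step.

How high is the climb? That question needs a convention: barriers are counted from the reactant at its lowest located minimum; unless something else is named they are given in electronic energy, in the gas phase, at ωB97M-V/def2-TZVP//B3LYP-D3(BJ)/def2-SVP. On that footing the calculation gives a barrier in electronic energy above the reactant at its lowest located minimum at ωB97M-V/def2-TZVP//B3LYP-D3(BJ)/def2-SVP in the gas phase that comes to 25.6 kcal/mol. The blind forecast of 28.0 kcal/mol for the barrier in electronic energy above the reactant at its lowest located minimum at ωB97M-V/def2-TZVP//B3LYP-D3(BJ)/def2-SVP in the gas phase came out 2.4 kcal/mol too high.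

Is that the only number one could quote? With zero-point energy counted in, the saddle point stands at a barrier in electronic energy with zero-point energy above the reactant at its lowest located minimum at ωB97M-V/def2-TZVP//B3LYP-D3(BJ)/def2-SVP in the gas phase that comes to 24.3 kcal/mol. Enthalpy comes next, as a barrier in enthalpy above the reactant at its lowest located minimum at ωB97M-V/def2-TZVP//B3LYP-D3(BJ)/def2-SVP in the gas phase that comes to 24.0 kcal/mol. For free energy the answer is a barrier in free energy (harmonic, 1 atm) above the reactant at its lowest located minimum at ωB97M-V/def2-TZVP//B3LYP-D3(BJ)/def2-SVP in the gas phase that comes to 25.3 kcal/mol.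

And the standard state? A standard state names the concentration of a dissolved species at which its free energy is counted. The harmonic treatment then has a barrier in free energy (harmonic, 1 M) above the reactant at its lowest located minimum at ωB97M-V/def2-TZVP//B3LYP-D3(BJ)/def2-SVP in the gas phase that comes to 25.3 kcal/mol.

Does the number depend on the method? Keeping the structures of the saddle point and of the minima on both sides as B3LYP-D3(BJ)/def2-SVP gave them, the barrier in electronic energy above the reactant at its lowest located minimum in the gas phase is 20.6 kcal/mol at B3LYP-D3(BJ)/def2-SVP, 21.1 kcal/mol at B3LYP/6-31G(d), 26.0 kcal/mol at M06-2X/6-311+G(d,p), 26.2 kcal/mol at M06-2X/6-31G(d) and 25.6 kcal/mol at ωB97M-V/def2-TZVP.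

What of a surrounding solvent? Going from the gas phase to a conductor-like polarizable continuum model of toluene at B3LYP-D3(BJ)/def2-SVP, in electronic energy, moves the barrier, counted from the reactant at its lowest located minimum, by 0.1 kcal/mol, which counts as about the same.

Where does the step lead? The path shows a -35.9 kcal/mol reaction energy in electronic energy between the minima at the two ends of the path at ωB97M-V/def2-TZVP//B3LYP-D3(BJ)/def2-SVP in the gas phase. The blind forecast of -25.0 kcal/mol for the reaction energy in electronic energy between the separate, relaxed molecules of the two sides at ωB97M-V/def2-TZVP//B3LYP-D3(BJ)/def2-SVP in the gas phase came out 13.2 kcal/mol too high.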